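How close can a forecast made from the structures alone come to the barrier and the transition state of this step?

Let us take it patiently, from what the forecaster had. The forecaster could see the structures, the bonds that change, the level and the medium, and it could see no number of the calculation. Here is the step as it was drawn: `F/[CH:4]=[CH:2]/COC/[CH:9]=[CH:8]/[C:6](Cl)=[CH2:3]>>F[C@H:4]1[CH2:3][C:6](Cl)=[CH:8][C@@H:9]2COC[C@@H:2]21`

The step drawn here, read from left to right, is an intramolecular Diels-Alder reaction.

Read the drawing before anything else. In the reactant, C3-C6 and C8-C9 are double bonds joined through C6-C8, and C4-C2 is a third double bond. The chlorine stands on C6 and the fluorine on C4. C3 is a methylene end. C9 and C2 are linked through a chain of methylene, oxygen and methylene. Two bonds form, C3-C4 and C9-C2. C3-C6, C8-C9 and C4-C2 each drop to a single bond, and C6-C8 rises to a double bond. In the product, a six-membered carbon ring shares an edge with a five-membered ring that holds the oxygen.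

Now follow the forecaster. It reasoned that the chlorine on C6 would only mildly perturb the four-carbon unit. It thought that the fluorine on C4 would do nothing useful to make the other alkene electron-poor. It judged that neither partner would be strongly activated. It therefore expected a barrier above those of activated bimolecular cases.

The forecaster expected the two forming bonds to be unequal. It reasoned that the short chain would hold C9 and C2 in place. That should bring C9-C2 further along and make it the shorter bond. It argued that fluorine would slow bond formation at C4. The free end at C3 should have the most freedom, so C3-C4 should lag and stay the longer bond. It pictured both distances as lying between a full single bond and separation. The forecaster concluded that the transition state would be central, balanced between reactant and product.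

With those guesses on the table, we can turn to the calculation, one item at a time. For the energies, unless something else is named, an energy here is an enthalpy at ωB97X-D/def2-SVP on geometries from B3LYP-D3(BJ)/def2-SVP in the gas phase and a barrier is counted from the reactant at its lowest located minimum. The climb comes out as a barrier that comes to 27.6 kcal/mol above the reactant at its lowest located minimum, in enthalpy at ωB97X-D/def2-SVP//B3LYP-D3(BJ)/def2-SVP in the gas phase. The blind forecast of 27.0 kcal/mol for the barrier in enthalpy above the reactant at its lowest located minimum at ωB97X-D/def2-SVP//B3LYP-D3(BJ)/def2-SVP in the gas phase proved 0.6 kcal/mol too low, which counts as a hit. The whole step carries a -45.4 kcal/mol reaction energy between the reactant and the product, each at its lowest located minimum, in enthalpy at ωB97X-D/def2-SVP//B3LYP-D3(BJ)/def2-SVP in the gas phase.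

Next come the two new bonds, each in its turn. The optimised saddle point has a C3-C4 distance of 2.20 Å at the transition state. The forecast of 2.35 Å for C3-C4 proved 0.15 Å too long, which counts as a hit. The second bond appears with a C9-C2 distance of 2.28 Å. The forecast of 2.15 Å for C9-C2 proved 0.13 Å too short, which counts as a hit. C3-C4 at the transition state, 2.20 Å, is shorter than C9-C2, 2.28 Å. The guess that C9-C2 would be the shorter bond and C3-C4 the longer does not hold. The yardstick for these two is a C3-C4 distance of 1.52 Å at the product end of the path and a C9-C2 distance of 1.54 Å.

The motion across the saddle point is worth a glance as well. The structure has a single imaginary frequency of 525i cm-1. Of the stretching of the two forming bonds in the imaginary mode, C3-C4 makes up 62%.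

Now the look of the transition state. Here charges are IAO charges and bond orders are Wiberg bond orders in the IAO basis, at B3LYP-D3(BJ)/def2-SVP. The bond order of C3-C4 at the transition state, 0.37, and that of C9-C2, 0.32, are about the same. Of the bonds drawn double in the reactant, the saddle point has a bond order of 1.48 for C3-C6 at the transition state, a bond order of 1.49 for C8-C9 and a bond order of 1.48 for C4-C2. The bond drawn single between the two double bonds shows a bond order of 1.35 for C6-C8. C3-C4 has made 37% of its change in bond order, and C9-C2 has made 32% of its change in bond order. The two forming bonds have made 35% of their change in bond order on average, with a synchronicity of 0.93 at the transition state. The path runs in one stage. The blind forecast that the transition state would be central does not hold: the saddle point is early.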